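Looking at `C[C:5](C)([O:7]O)[C:3](O)=[O:4]>>C[C:5]1(C)[O:4][C:3]1(O)[O:7]O`, which bonds must be made and broken, and how high is the barrier? Two carbon-oxygen bonds form, a carbon-oxygen bond breaks and a carbon-oxygen double bond becomes a single bond: this step and the other members of its class, steps that start from one molecule, taken from two public data sets and computed anew, share this pattern of bonds. In the steps of one class the same bonds change and the same ones share an atom; the members have at most 10 non-hydrogen atoms.

C3-O7 and C5-O4 are the two bonds to make, C5-O7 is the bond to break, and C3-O4 drops to a single bond. The reactant is one neutral molecule, a carboxylic acid with a hydroperoxy group on the carbon next to the acid carbon. C3 is that acid carbon: it carries a hydroxyl group and the double bond to O4, and has three neighbours in all. C5 carries two methyl groups and O7, the oxygen of the hydroperoxy group that is bonded to carbon; the other oxygen of that group bears the hydrogen. The product is a neutral isomer of the reactant, and what is new in it is a three-membered ring of C3, C5 and O4, an epoxide. Beside its ring bonds, C3 now bears the hydroxyl group and, through O7, the hydroperoxy group, while C5 bears the two methyl groups.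

Both barriers are electronic energies in the gas phase, counted from the minimum at the reactant end of the path, on geometries from B3LYP-D3(BJ)/def2-SVP. The barrier of this step: 64.8 kcal/mol at B3LYP/def2-SVP; 65.0 kcal/mol at B3LYP-D3(BJ)/def2-SVP; the move, +0.2 kcal/mol. In its class, 72 steps computed alike, the same change comes to -0.2 kcal/mol in the median and to between -0.8 kcal/mol and +0.4 kcal/mol in eight of ten: this step lies inside that span. In the median the class hardly moves, by -0.2 kcal/mol: what matters is the allowance; for a next step of this class computed alike, add the class's median to its barrier at B3LYP/def2-SVP and allow 0.6 kcal/mol either way for the barrier at B3LYP-D3(BJ)/def2-SVP: of the steps counted, eight of ten or more bear that out. Taken as it is, this step's barrier at B3LYP/def2-SVP misses the one at B3LYP-D3(BJ)/def2-SVP by 0.2 kcal/mol; adding the median gives 64.6 kcal/mol and leaves 0.4 kcal/mol: within the allowance; on this step the median added makes the miss larger, not smaller. This step belongs to the 72 steps counted.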